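Start with the groups on the reacting atoms, as the drawing gives them: `c1(C)cccc2n(c(nc21)/[CH:1]=[CH:2]/C(=O)/C=C/c1cc(c(cc1)O)OC)C.[CH:5]1=[CH:3]C[CH:6]=[CH:4]1>>O(c1cc(ccc1O)/C=C/C(=O)[C@H:2]1[C@@H:1]([C@@H:3]2[CH:5]=[CH:4][C@H:6]1C2)c1nc2c(cccc2C)n1C)C`

In the substrate, C2 carries the ketone carbonyl, and beyond that carbonyl stands a second alkene bearing a ring with methoxy and hydroxy groups. C1 carries the benzimidazole ring, attached through the ring carbon between its two nitrogens. So the alkene C2-C1 has a different group on each of its carbons. In the cyclopentadiene, C3 and C6 each carry one hydrogen, and the ring methylene joins them.

Which bonds have to change? C1-C3 and C2-C6 are new bonds in the product. C2-C1 drops to a single bond, and so do C3-C5 and C4-C6, while C5-C4 becomes double. The second alkene of the substrate appears unchanged on the product side.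

The reaction is a Diels-Alder reaction. The structures and energies were obtained with the neural network potential OrbMol v2. The potential imitates ωB97M-V with def2-TZVPD. A small network taught on related steps at the potential's target DFT level corrected geometries and energies alike.

With a different group on C1 and on C2, are the two new bonds equally long at the saddle point, or is one of them the shorter? C1-C3 at the transition state, 2.21 Å, and C2-C6, 2.20 Å, are about the same.

How long are those same two bonds in the product? The computed structure shows C1-C3 of length 1.57 Å at the end of the path and a C2-C6 distance of 1.57 Å at the path's end.

Now the bonding in the saddle-point picture. Here, GFN2-xTB yielded both the charges and the Wiberg bond orders. What do the two new contacts show? The calculation returns a C1-C3 bond order of 0.31 in the transition state and a C2-C6 bond order of 0.31.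

And the bonds of the two reacting carbon frameworks? The substrate's reacting alkene shows a C2-C1 bond order of 1.41. Within the cyclopentadiene ring stand a C3-C5 bond order of 1.45, a C5-C4 bond order of 1.41 and a C4-C6 bond order of 1.46.

Which of the two molecules gives charge to the other? The cyclopentadiene has given up electron density at the transition state, and the substrate has taken up electron density at the saddle point.

How large is the barrier? For what comes next, numbers mean gas-phase electronic energy, counted from the separated molecules. The calculation arrives at a barrier of 9.1 kcal/mol. One initial conformer lies behind the barrier.

And what is the energy of the product side? Computed for this step, the balance is a -29.6 kcal/mol reaction energy between the isolated, relaxed molecules of both sides. The carbonyl group on the alkene lies away from the diene (exo), and the other approach is not told here.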